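In `C[C:5]#[N+:9][CH2-:2].CN(C)/[CH:4]=[CH:8]/C=O>>CN(C)[C@@H:4]1[CH2:2][N:9]=[C:5](C)[C@H:8]1C=O` the bonds to be made are C5-C8 and C2-C4. The step drawn here, read from left to right, is a 1,3-dipolar cycloaddition of a nitrile ylide to an alkene. The ylide `[CH2-:2][N+:9]#[C:5]C` offers a chain of three atoms. It runs from C2, a methylene carbon with a formal negative charge, through N9, which has a formal positive charge, to C5, which is triply bonded to N9 and bears a methyl group. In the alkene `CN(C)/[CH:4]=[CH:8]/C=O`, C4 and C8 are joined by a double bond. C4 bears a dimethylamino group and one hydrogen, and C8 bears a formyl group and one hydrogen, the two groups drawn trans across the double bond. C5 bonds to C8 and C2 bonds to C4, while C4-C8 drops to a single bond. The new ring has five members, with C5 now doubly bonded to N9 and carrying its methyl group. C2 is a ring methylene carbon, and C4 and C8 are drawn as stereocentres bearing the dimethylamino and formyl groups.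
Counted from the separated molecules: electronic energies, gas phase, geometries from B3LYP-D3(BJ)/def2-SVP throughout. This step's barrier is 15.9 kcal/mol at B3LYP/def2-SVP and 7.4 kcal/mol at B3LYP-D3(BJ)/def2-SVP: it moves by -8.5 kcal/mol. For that change the class's median is -7.1 kcal/mol over 105 steps computed alike; eight of ten lie between -8.1 kcal/mol and -6.3 kcal/mol; this step lies under the lower end of that span. To estimate the barrier at B3LYP-D3(BJ)/def2-SVP of a next step computed alike, take its barrier at B3LYP/def2-SVP, add the median of the class and keep 1.0 kcal/mol as allowance; eight of ten or more of the counted steps lay inside. If nothing is added, this step's barrier at B3LYP/def2-SVP is 8.5 kcal/mol off the one at B3LYP-D3(BJ)/def2-SVP; the sum with the median, 8.8 kcal/mol, is 1.4 kcal/mol off, outside the allowance. This step is itself among the 105 steps counted.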